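Notes to self on the methylcyclopentadiene plus cyanoacetylene cycloaddition, forecast against calculation.

What the forecaster could see: the two drawn structures, the list of bonds that change, and the level and medium asked about. What it could not see: any geometry, any energy, any bond order. The whole reaction as drawn is `C[C:6]1=[CH:9]C[CH:4]=[CH:2]1.N#C[C:7]#[CH:5]>>C[C:6]1=[CH:2][C@@H:4]2C[C@H:9]1[C:7](C#N)=[CH:5]2`. For naming, partner A is `C[C:6]1=[CH:9]C[CH:4]=[CH:2]1`, which bears C2, C4, C6 and C9, and partner B is `[CH:5]#[C:7]C#N`, which bears C5 and C7. Reading the drawing: partner A is a five-membered ring with a methyl group on C6, and C9 and C4 are the two ends of its diene unit. Partner B is an alkyne with the cyano group on C7 and a hydrogen on C5. C9-C7 forms and C4-C5 forms. C6-C2 rises to a double bond. C9-C6 drops to a single bond, and so does C2-C4, while C5-C7 drops from a triple to a double bond. The reacting atoms make a ring of six at the saddle point.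

The forecaster's chain of thought, condensed. The forecaster reasoned that the ring already fixes the diene in the shape needed for reaction, so that the cost of getting ready should be small. It reasoned that the cyano group makes the alkyne a willing partner, though bending a linear molecule should cost something. The methyl group was expected to help the diene a little. From these points the forecaster inferred a barrier on the moderate side for a pericyclic step. On the two new bonds, the forecaster thought that C9, next to the methyl-bearing carbon, should be the electron-richer end of the diene. It mistook C7, carrying the cyano group, for the more electrophilic alkyne carbon, which in cyanoacetylene is the terminal carbon, C5. The forecaster concluded that C9-C7 should be the shorter contact at the saddle point and that C4-C5 should be the longer one. The forecaster argued that long forming bonds and a strongly exothermic reaction should put the transition state early.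

Now the computed geometry, bond by bond. The optimised saddle point has C9-C7 measuring 2.47 Å at the transition state. The forecast of 2.15 Å for C9-C7 is 0.32 Å shorter than the calculated value. The other contact comes out as C4-C5 measuring 2.09 Å. For this bond, the forecast of 2.35 Å for C4-C5 is 0.26 Å longer than the calculated value. The guess that C9-C7 would be the shorter contact does not hold.

Next question: how far have the bonds come? A convention to note beforehand: the bond orders are of Wiberg's kind, in the IAO basis, at B3LYP-D3(BJ)/def2-SVP. By that measure C9-C7 has covered 22% of the way to its product bond order at the transition state, and C4-C5 has covered 40% of the way to its product bond order. Over the pair, the two forming bonds have made 31% of their change in bond order on average. Position on the path: the blind forecast that the transition state would be early holds: the transition state is early.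

Last, the energies. Convention for these notes: unless something else is named, an energy here is an electronic energy at ωB97M-V/def2-TZVP on geometries from B3LYP-D3(BJ)/def2-SVP in the gas phase, and a barrier is counted from the separated molecules. The product side lies at a reaction energy in electronic energy between the separate, relaxed molecules of the two sides at ωB97M-V/def2-TZVP//B3LYP-D3(BJ)/def2-SVP in the gas phase that comes to -41.4 kcal/mol. The climb to the saddle point is a 15.7 kcal/mol barrier in electronic energy above the separated molecules at ωB97M-V/def2-TZVP//B3LYP-D3(BJ)/def2-SVP in the gas phase. On that number, the blind forecast of 17.0 kcal/mol for the barrier in electronic energy above the separated molecules at ωB97M-V/def2-TZVP//B3LYP-D3(BJ)/def2-SVP in the gas phase lies 1.3 kcal/mol over the calculated value and counts as a hit.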